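The question is which quantity changes from member to member along with the barrier when a cyclopropane thiol adds to a cyclobutane partner and the group beside the sulfur-bearing carbon is varied.

The answer begins with the structures. The methyl member is drawn as `C1C[C:5](=[O+:3][O-:1])C1.CC1([SH:4])CC1>>CC1([S:4][C:5]2([O:3][OH:1])CCC2)CC1`. One reactant is `[O-:1][O+:3]=[C:5]1CCC1`, where the cyclobutane ring carbon C5 carries O3, with a formal positive charge, and O3 carries the terminal O1, with a formal negative charge. The other is `CC1([SH:4])CC1`, where S4 carries H4 and stands on a cyclopropane carbon that also bears the methyl group. All four members share one change: C5-S4 forms, O1-H4 forms and S4-H4 breaks, while C5-O3 drops to a single bond.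

The varied group stands on the cyclopropane carbon bonded to S4, one atom away from the reacting atoms. The cyanomethyl member has `N#CCC1(S)CC1`, the acetyl member `CC(=O)C1(S)CC1` and the propanoyl member `CCC(=O)C1(S)CC1`. The members fall into two pairs by the atom bonded to that ring carbon. In the methyl and cyanomethyl members it is a carbon with single bonds alone, and in the cyanomethyl member this carbon carries the cyano group. In the acetyl and propanoyl members it is a carbonyl carbon, and the two groups differ by one methylene unit beyond it.

The next question is how high the barriers stand. Unless the sentence names something else, read every energy as electronic energy at ωB97M-V/def2-TZVP on geometries from B3LYP-D3(BJ)/def2-SVP in the gas phase and every barrier as measured from the separated molecules. For the pair joined through a singly bonded carbon, the calculation finds that the barrier in electronic energy above the separated molecules at ωB97M-V/def2-TZVP//B3LYP-D3(BJ)/def2-SVP in the gas phase for the methyl member, -5.4 kcal/mol, is higher than that for the cyanomethyl member, -6.6 kcal/mol. In the carbonyl pair, the barrier in electronic energy above the separated molecules at ωB97M-V/def2-TZVP//B3LYP-D3(BJ)/def2-SVP in the gas phase for the acetyl member, -6.2 kcal/mol, and that for the propanoyl member, -6.1 kcal/mol, are about the same. The four barriers span a range of 1.2 kcal/mol between the lowest and the highest value of the barrier in electronic energy above the separated molecules at ωB97M-V/def2-TZVP//B3LYP-D3(BJ)/def2-SVP in the gas phase in the series.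

What is the energy of the whole step in each member? In rising order of the reaction energy in electronic energy between the separate, relaxed molecules of the two sides at ωB97M-V/def2-TZVP//B3LYP-D3(BJ)/def2-SVP in the gas phase: the acetyl member, -51.3 kcal/mol; the methyl member, -50.0 kcal/mol; the cyanomethyl member, -48.8 kcal/mol, and the propanoyl member, -48.5 kcal/mol, about the same.

Now the transition state itself: how far have the bonds come there? By bond order is meant the Wiberg bond order in the IAO basis, by charge the IAO charge, at B3LYP-D3(BJ)/def2-SVP. The transition state is early in all four members. The bond to compare across the members is O1-H4, the new bond to H4. Taking the pairs in turn, O1-H4 stands at 19% of its change in bond order at the transition state of the methyl member, and O1-H4 stands at 23% of its change in bond order at the transition state of the cyanomethyl member. In the carbonyl pair, O1-H4 stands at 21% of its change in bond order at the transition state of the acetyl member, and O1-H4 stands at 22% of its change in bond order at the transition state of the propanoyl member.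

What of the bond that H4 leaves? S4-H4 stands at 17% of its change in bond order at the transition state of the methyl member, and at the transition state of the methyl member, O1-H4 and S4-H4 are about equally far along. For the cyanomethyl group, S4-H4 stands at 21% of its change in bond order at the transition state of the cyanomethyl member, and O1-H4 and S4-H4 are about equally far along at the transition state of the cyanomethyl member.

The other new bond, C5-S4, gets the same question. Taking one member from each pair, C5-S4 stands at 22% of its change in bond order at the transition state of the methyl member, and C5-S4 stands at 22% of its change in bond order at the transition state of the acetyl member.

The remaining quantity is the charge at S4, the atom that gives up H4 and takes up C5. The pair joined through a singly bonded carbon carries a charge of -0.10 e on S4 at the transition state of the methyl member and a charge of -0.11 e on S4 at the transition state of the cyanomethyl member. The carbonyl pair carries a charge of -0.11 e on S4 at the transition state of the acetyl member and a charge of -0.11 e on S4 at the transition state of the propanoyl member.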